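Which groups sit on the reacting atoms? In `COC(OC)[C:9]([N-:4][N+:7]#[C:6]C)=[O:5]>>COC(OC)[c:9]1[n:4][n:7][c:6](C)[o:5]1` a methyl group stands on C6, and C9 carries a carbon that bears two methoxy groups and one hydrogen. N4, N7 and O5 carry no further group.

As drawn, from left to right, this step is a ring closure of an N-acyl nitrile imine to a 1,3,4-oxadiazole.

How are the reacting atoms joined in the reactant? They form an open chain of five atoms, with O5 and C6 at its two ends. O5 is doubly bonded to C9, which makes a carbonyl group. C9 is singly bonded to N4, N4 is singly bonded to N7, and N7 is triply bonded to C6. N4 carries a formal negative charge and N7 a formal positive charge, so the molecule as a whole is neutral.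

Which bonds change on the way across? One bond forms: C6-O5 closes, and it joins the two ends of the chain. No bond breaks as drawn, and the bond between the two nitrogens is single on both sides. Three bonds change their order, read with the product ring written in localised bonds. C9-O5 drops to a single bond. N4-C9 rises to a double bond. C6-N7, a triple bond in the reactant, drops to a double bond.

What is new in the product? `COC(OC)c1nnc(C)o1` holds a five-membered ring, and its oxygen now bears two ring carbons. Both formal charges are gone. The methyl group and the carbon with the two methoxy groups now stand on that ring.

Barriers from the reactant at its lowest located minimum, in electronic energy, in the gas phase, on geometries optimised at B3LYP-D3(BJ)/def2-SVP. From B3LYP/def2-SVP to B3LYP-D3(BJ)/def2-SVP this step's barrier goes from 7.1 kcal/mol to 6.2 kcal/mol: by -0.9 kcal/mol. Its class, 97 steps computed alike, has a median of -1.1 kcal/mol for that change, with eight of ten from -1.2 kcal/mol to -0.8 kcal/mol: this step lies inside that span. In eight of ten or more of these steps the class's median, added to the barrier at B3LYP/def2-SVP, gave the barrier at B3LYP-D3(BJ)/def2-SVP to within 0.3 kcal/mol: on a next step of the class computed alike allow for that much. On this step itself 7.1 kcal/mol with the median added gives 6.0 kcal/mol, 0.2 kcal/mol from the 6.2 kcal/mol at B3LYP-D3(BJ)/def2-SVP: within that allowance; with nothing added the two barriers lie 0.9 kcal/mol apart; this step is itself among the 97 steps counted.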